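The reactant `[H]/[N:5]=[C:7](/C=C)[C:9](=C)[CH2:1][NH2:4]` carries its reacting atoms in one chain. C1 is a methylene group that bears the primary amine N4 on one side and is joined to C9 on the other. C9 carries a terminal methylene group and is bonded to C7, the imine carbon. C7 in turn holds a vinyl group and the imine nitrogen N5. H4 is one of the hydrogens on N4. Counting N5, C7, C9, C1, N4 and H4, the reacting atoms form a ring of six atoms at the transition state.

The drawn products are `[NH:4]=[CH2:1]` and `C=C[C:7]([NH2:5])=[C:9]=C`. To reach them, N5-H4 forms, while N4-H4 breaks and C1-C9 breaks. C1-N4 rises to a double bond, C7-C9 rises to a double bond, and C7-N5 drops to a single bond. C9 ends as the middle carbon of two cumulated double bonds, and the amino and vinyl groups stay on C7.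

A forecaster who saw only the structures pictured the electrons moving round the ring in one continuous motion over a single saddle, so the path should run in one stage. The forecaster judged the imine nitrogen a good acceptor and the amine a good donor of hydrogen, so the hydrogen transfer should be the easier part. The release of H4 from N4 was expected to change before its uptake at N5. The forecaster reasoned that a fragmentation into two pieces, one of them with a cumulated diene carbon, should cost energy overall. From that it inferred that the transition state would be late. The forecaster thought the barrier would lie above that of common pericyclic rearrangements and below that of simple homolysis.

Two conventions are needed to follow the path: what follows is electronic energy at B3LYP-D3(BJ)/def2-SVP in the gas phase wherever nothing else is named, with each barrier counted from the minimum at the reactant end of the path, and bond orders are Wiberg bond orders in the IAO basis.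

Near the reactant end the question is where H4 stands between the two nitrogens and how long the carbon-carbon link is. In the calculation, 4% into the stretch of the path in which the bonds change, the electronic energy at B3LYP-D3(BJ)/def2-SVP in the gas phase stands at 15.2 kcal/mol above the minimum at the reactant end of the path; N5-H4 is 2.00 Å long (bond order 0.03), N4-H4 is 1.02 Å long (0.89), C1-C9 is 1.67 Å long (0.89).

The next place to look is the top of the profile, with the same three bonds in view. There, 64% into that stretch the energy stands at 53.8 kcal/mol; N5-H4 is 1.22 Å long (bond order 0.51), N4-H4 is 1.38 Å long (0.39), C1-C9 is 2.15 Å long (0.38). This point is the saddle itself: the transition state lies at 64% of the stretch of the path in which the bonds change. Concerning its position, the blind forecast that the transition state would be late holds: judged by how far the bond changes have come, the transition state is late.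

How far has each of the three bonds come at the saddle? By the computed bond orders, N5-H4, N4-H4 and C1-C9 are about equally far along at the transition state. The midpoints of the individual changes can be set side by side: C1-C9 reaches half of its change at 57% of the stretch of the path in which the bonds change, N4-H4 reaches half of its change at 60% of that stretch, and N5-H4 reaches half of its change at 61% of that stretch. As to the sequence of the two bonds to hydrogen, the blind forecast that N4-H4 would change before N5-H4 along the path stays open: the calculation does not settle it. The forecast that the path would run in one stage holds: along the path the bonds change in one stage.

What remains is the height of the climb. The path's own profile yields a barrier in electronic energy above the minimum at the reactant end of the path at B3LYP-D3(BJ)/def2-SVP in the gas phase that comes to 53.8 kcal/mol. A single-point energy on the same geometries gives a barrier in electronic energy above the minimum at the reactant end of the path at ωB97M-V/def2-TZVP//B3LYP-D3(BJ)/def2-SVP in the gas phase that comes to 61.5 kcal/mol. On the height, the blind forecast of 38.0 kcal/mol for the barrier in electronic energy above the minimum at the reactant end of the path at B3LYP-D3(BJ)/def2-SVP in the gas phase lies 15.8 kcal/mol under the calculated value.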